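`[CH:4]#[N+:5][S-:7].N#CCOC(=O)[CH:8]=[CH2:2]`

Bonds to make in this step: C4-C8 and S7-C2, in the reaction as drawn, `[CH:4]#[N+:5][S-:7].N#CCOC(=O)[CH:8]=[CH2:2]>>N#CCOC(=O)[C@@H:8]1[CH:4]=[N:5][S:7][CH2:2]1`. Of the bonds already there, C4-N5 is drawn triple on the left and double on the right, and C8-C2 is drawn double on the left and single on the right; none is lost outright.

Reading the left molecule: a chain of three heavy atoms, where C4 carries one hydrogen, N5 the formal plus charge and S7 the formal minus charge. Reading the right molecule: C2 is the methylene end of the alkene, and C8 carries one hydrogen and the ester group, whose far end holds a cyano group. C4 and S7 are the two ends of the chain, and C8 and C2 are the two alkene carbons, so each end of the chain picks up one alkene carbon: C4 goes to C8, S7 goes to C2. The drawn product `N#CCOC(=O)[C@@H:8]1[CH:4]=[N:5][S:7][CH2:2]1` has a five-membered ring. Read round, that ring runs C8, C4, N5, S7, C2, with C4-N5 as its double bond. The ester group and the cyano group come through as drawn on both sides.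

As drawn, from left to right, this step is a 1,3-dipolar cycloaddition of a nitrile sulfide to an alkene.

Conventions for these notes: unless something else is named, an energy here is an electronic energy at B3LYP-D3(BJ)/def2-SVP in the gas phase, and a barrier is counted from the complex of the two partners. Also, bond orders are Wiberg bond orders in the IAO basis and charges are IAO charges.

Where do the atoms of C4-C8 and S7-C2 stand partway along? In the calculation, at 25% of the stretch of the path in which the bonds change the electronic energy at B3LYP-D3(BJ)/def2-SVP in the gas phase is 7.2 kcal/mol above the complex of the two partners, with C4-C8 at 2.51 Å (bond order 0.12), S7-C2 at 2.72 Å (0.20).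

Where does the transition state lie? On the computed path, the transition state lies at 40% of the stretch of the path in which the bonds change.

How high is that point? The calculation assigns it a barrier of 8.8 kcal/mol in electronic energy above the complex of the two partners at B3LYP-D3(BJ)/def2-SVP in the gas phase. The same structure carries a barrier of 10.5 kcal/mol in electronic energy above the complex of the two partners at ωB97M-V/def2-TZVP//B3LYP-D3(BJ)/def2-SVP in the gas phase.

The transition state is the s-trans form: the carbonyl group on C8 has its oxygen on the side of its bond to C8 away from the double bond C8-C2.

How far have the two forming bonds come at the transition state? In the optimised structure, the two forming bonds have made 29% of their change in bond order at the transition state, on average: by that measure (under 40% early, over 60% late) it is early; where it lies on the way, in per cent of the stretch, is another measure.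

Along the path the bonds change in one stage.

Back to C4-C8 and S7-C2 once more: at 97% of the stretch of the path in which the bonds change the electronic energy at B3LYP-D3(BJ)/def2-SVP in the gas phase is 23.9 kcal/mol below the complex of the two partners, with C4-C8 at 1.57 Å (bond order 0.92), S7-C2 at 2.11 Å (0.88). The point at 97% of that stretch is not the path's end: its energy stands 9.5 kcal/mol above the minimum at the product end of the path. The calculation gives a reaction energy of -33.4 kcal/mol in electronic energy between the minima at the two ends of the path at B3LYP-D3(BJ)/def2-SVP in the gas phase. On the same geometries the more reliable ωB97M-V/def2-TZVP gives this step a reaction energy of -42.5 kcal/mol.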